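Which bonds have to be made and broken, and between which labelled atoms, in `FC(F)(F)[C:3]([CH:9]=[CH2:4])=[CH2:7].CO/[CH:5]=[CH:8]/[N+](=O)[O-]>>CO[C@@H:5]1[CH2:4][CH:9]=[C:3](C(F)(F)F)[CH2:7][C@H:8]1[N+](=O)[O-]`? As drawn, from left to right, this step is a Diels-Alder reaction.

What is the four-carbon molecule? The diene `FC(F)(F)[C:3]([CH:9]=[CH2:4])=[CH2:7]` is a chain of four carbons, running C4, C9, C3, C7, with the double bonds C4-C9 and C3-C7 joined by the single bond C9-C3. C4 and C7 are its two methylene ends. C9 bears one hydrogen. C3 bears the trifluoromethyl group and no hydrogen.

What is the two-carbon molecule? The alkene `CO/[CH:5]=[CH:8]/[N+](=O)[O-]` has the double bond C5-C8. C5 bears a methoxy group and one hydrogen, C8 bears a nitro group and one hydrogen, and the two groups are drawn trans across that double bond.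

Which atoms become joined? Two bonds form: C4-C5 and C7-C8. The methylene end C4 thus takes the methoxy carbon, and the methylene end C7 takes the nitro carbon. C7 is the end directly bonded to C3, the carbon with the trifluoromethyl group.

What happens to the double bonds? C4-C9 drops to a single bond, C3-C7 drops to a single bond, and C5-C8 drops to a single bond. C9-C3 rises to a double bond.

What is new in the product `CO[C@@H]1CC=C(C(F)(F)F)C[C@H]1[N+](=O)[O-]`? It has a six-membered carbon ring with one double bond in it. The methoxy group and the nitro group now stand on neighbouring ring carbons, each of them a stereocentre as drawn.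

On geometries from B3LYP-D3(BJ)/def2-SVP throughout: electronic energies in the gas phase, with barriers from the separated molecules. The transition state computed for this step is the endo one. This step's barrier is 14.9 kcal/mol at B3LYP-D3(BJ)/def2-SVP and 20.4 kcal/mol at B3LYP-D3(BJ)/def2-TZVP: it moves by +5.5 kcal/mol. That move has a median of +4.1 kcal/mol in its class (3,837 steps computed alike) and runs from +3.3 kcal/mol to +5.1 kcal/mol in eight of ten: this step lies over the upper end of that span. What to allow for on a next step of this class computed alike: 1.0 kcal/mol around the barrier at B3LYP-D3(BJ)/def2-SVP with the class's median added, as in eight of ten or more of these steps. For this step the sum did not come within the allowance: 19.0 kcal/mol, 1.4 kcal/mol from its barrier at B3LYP-D3(BJ)/def2-TZVP; with nothing added the two barriers lie 5.5 kcal/mol apart; this step is one of the 3,837 steps counted.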